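What changes at the reacting atoms in this step, `O=[C:9]=[C:3](OC(F)(F)F)OC(F)(F)F.FC(F)(F)[C:4]#[CH:6]>>O=[C:9]1[C:3](OC(F)(F)F)(OC(F)(F)F)[C:4](C(F)(F)F)=[CH:6]1`?

Let us begin with the groups on those atoms, as drawn. In the ketene `O=[C:9]=[C:3](OC(F)(F)F)OC(F)(F)F`, C3 carries two trifluoromethoxy groups, each bonded to C3 through its oxygen, and a double bond to C9. C9 holds nothing else beyond its doubly bonded oxygen. In the alkyne `FC(F)(F)[C:4]#[CH:6]`, C4 bears a trifluoromethyl group and C6 bears one hydrogen, and these two carbons share a triple bond.

The step drawn here, read from left to right, is a [2+2] cycloaddition of a ketene with an alkyne to a cyclobutenone.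

Now to the bonds, one by one. Two bonds form. C3-C4 is new: it joins the carbon with the two trifluoromethoxy groups to the carbon with the trifluoromethyl group. C9-C6 is the other new bond: it joins the carbonyl carbon to the carbon with the hydrogen. These two bonds close a four-membered ring in the product `O=[C:9]1[C:3](OC(F)(F)F)(OC(F)(F)F)[C:4](C(F)(F)F)=[CH:6]1`, with the atoms in the order C3, C4, C6, C9. C3-C9 drops to a single bond. C6-C4 goes from a triple bond to a double bond, the one double bond in the ring. In the product, C3 has four single bonds: two to oxygen atoms, one to C4 and one to C9.

No structure was relaxed in a solvent model: each such model acts on the gas-phase geometries as they are; all barriers rest on electronic energies from B3LYP-D3(BJ)/def2-SVP; barriers are heights above the separated molecules.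

This step's barrier is 14.9 kcal/mol in the gas phase and 13.5 kcal/mol in a conductor-like polarizable continuum model of acetonitrile; the shift with the change of medium is -1.4 kcal/mol.

With 80 steps of this class counted, the median of the shifts is -1.7 kcal/mol, and -3.2 kcal/mol to -0.4 kcal/mol is the span of eight in ten; this step, itself counted, lies within that span.

Should a further step of the class come up, the estimate of the barrier in the conductor-like model of acetonitrile is the value in the gas phase less 1.7 kcal/mol, the margin being 1.5 kcal/mol, the farthest that the span runs from its median; the margin is on the shift alone, not on how true the continuum model is; more than half of the median shift is margin here (1.5 kcal/mol of 1.7 kcal/mol): the direction carries to a further step, the size much less so.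

Worked through for this step, 14.9 kcal/mol less 1.7 kcal/mol equals 13.2 kcal/mol, and the calculation in the conductor-like model of acetonitrile has 13.5 kcal/mol; the gap, 0.3 kcal/mol, lies inside the margin; had nothing been taken off, 1.4 kcal/mol would lie between the two.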